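The question is which bonds change in the step `CC(=O)O[C@H:8]1[CH:5]=[CH:4][CH:6]=[CH:9]1>>CC(=O)O[C:8]1=[CH:5][CH:4]=[CH:6][CH2:9]1`, and how high its barrier stands from one setting to the next.

C8 carries the acetoxy group through its oxygen, and it also carries H8. It is the one ring carbon drawn with four single bonds. Its ring neighbours are C5 and C9, and each of these bears one hydrogen of its own. C5 is double-bonded to C4, C9 is double-bonded to C6, and C4 is joined to C6 by a single bond. The reactant is therefore a cyclopentadiene, a five-membered carbon ring, with the acetoxy group on its saturated carbon.

On the product side the acetoxy group remains on C8, which now bears no hydrogen. The former H8 stands on C9, and C9 is now a methylene carbon with two hydrogens. H8 has thus passed to the adjacent ring carbon.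

Setting the two drawings side by side gives the changes at each bond. The H8-C8 bond breaks and the H8-C9 bond forms. C8-C5 rises to a double bond, and C4-C6 rises to a double bond. C5-C4 drops to a single bond, and C6-C9 drops to a single bond. One bond breaks and one forms, both of them to H8, and the ring itself stays closed throughout. The conjugated four-carbon unit runs C5, C4, C6, C9 in the reactant and C8, C5, C4, C6 in the product. The acetoxy group thus stands outside that unit at the start and on its end carbon in the product. The carbonyl and the methyl of the acetoxy group are among none of the bonds that change.

How high is the barrier of this step?

No structure was relaxed in a solvent: each number there rests on single points at the gas-phase geometries and is set against the gas phase; energies are electronic, at B3LYP-D3(BJ)/def2-SVP, the barrier counted from the minimum at the reactant end of the path; 0.5 kcal/mol or less counts as about the same.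

The calculation gives this hydrogen shift a barrier of 25.3 kcal/mol in the gas phase.

For acetonitrile, the conductor-like model leaves the barrier unchanged to the tenth of a kcal/mol; SMD lowers it by 0.6 kcal/mol: the first counts as about the same as in the gas phase.

For toluene, the conductor-like model leaves the barrier unchanged to the tenth of a kcal/mol; SMD lowers it by 0.3 kcal/mol: both count as about the same as in the gas phase.

In the conductor-like model the barrier comes out about the same in acetonitrile and in toluene: 0.0 kcal/mol apart.

By charge is meant the IAO charge.

The named atoms are the ring carbons C8, C5, C4, C6 and C9 and the hydrogen H8, and at them H8-C8 breaks, H8-C9 forms, C8-C5 and C4-C6 each rise to a double bond, and C5-C4 and C6-C9 each drop to a single bond.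

The named atoms bear 0.35 e more charge, whatever its sign, at the transition state than at the reactant end of the path.

Of every 100 steps computed alike whose named atoms bear over 0.10 e more charge, signs aside, at the transition state, acetonitrile in the conductor-like model lowers the barrier in 64, leaves it about the same in 20 and raises it in 16: this step is one of the 20 with about the same barrier; in SMD acetonitrile lowers this step's barrier.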